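`COc1ccccc1[C:6]#[C:3][CH2:7][O:5][S:4]C`

Notes to self, reading the drawing first. C6 carries the aryl ring with its ortho methoxy group and is triple-bonded to C3. C3 is joined to the methylene carbon C7, C7 bears O5, and O5 is bonded to S4. S4 carries the methyl group. So the chain C6, C3, C7, O5, S4 holds every atom that matters here.

Drawn out, the step is `COc1ccccc1[C:6]#[C:3][CH2:7][O:5][S:4]C>>COc1ccccc1[C:6](=[C:3]=[CH2:7])[S@:4](C)=[O:5]`.

As drawn, from left to right, this step is a [2,3]-sigmatropic rearrangement of a propargylic sulfenate to an allenyl sulfoxide.

Reading the two sides against each other: C6-S4 forms and C7-O5 breaks. C3-C7 rises to a double bond, O5-S4 rises to a double bond, and C6-C3 drops to a double bond. The reacting atoms form a ring of five atoms at the transition state.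

What should happen, going by the structures alone? The forecaster reasoned that forming the sulfoxide would be a strong driving force, so the transition state should lie early with the new sulfur-carbon bond still long. The forecaster expected C6-S4 to change before C7-O5 because a soft, polarizable sulfur should engage the alkyne before the oxygen leaves. The forecaster pictured one concerted stage with no intermediate. The forecaster inferred the barrier height from the stabilised allenyl product.

Now the path. The level is B3LYP-D3(BJ)/def2-SVP in the gas phase and the energies are given in electronic energy, unless something else is named; a barrier is counted from the minimum at the reactant end of the path. Charges are IAO charges and bond orders are Wiberg bond orders in the IAO basis.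

The atoms to watch are S4 and C6 on one side, C7 and O5 on the other. At 1% of the stretch of the path in which the bonds change the electronic energy at B3LYP-D3(BJ)/def2-SVP in the gas phase is 13.1 kcal/mol above the minimum at the reactant end of the path, with C6-S4 at 2.85 Å (bond order 0.04), C7-O5 at 1.47 Å (0.90).

Where does the transition state lie? The transition state lies at 53% of the stretch of the path in which the bonds change.

Same two bonds at the saddle point, C6-S4 and C7-O5: at 53% of the stretch of the path in which the bonds change the electronic energy at B3LYP-D3(BJ)/def2-SVP in the gas phase is 22.7 kcal/mol above the minimum at the reactant end of the path, with C6-S4 at 2.12 Å (bond order 0.55), C7-O5 at 1.78 Å (0.55).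

The climb comes out as a 21.7 kcal/mol barrier in electronic energy above the minimum at the reactant end of the path at ωB97M-V/def2-TZVP//B3LYP-D3(BJ)/def2-SVP in the gas phase. Beside it stands a 22.7 kcal/mol barrier in electronic energy above the minimum at the reactant end of the path at B3LYP-D3(BJ)/def2-SVP in the gas phase. The blind forecast of 22.0 kcal/mol for the barrier in electronic energy above the minimum at the reactant end of the path at B3LYP-D3(BJ)/def2-SVP in the gas phase was 0.7 kcal/mol too low, which counts as a hit.

How far have the bond changes come at the saddle point? The blind forecast that the transition state would be early does not hold: judged by how far the bond changes have come at the transition state, 57% on average (under 40% early, over 60% late), the transition state is central; the per cent of the stretch says where it lies on the way, which is another measure.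

Do C6-S4 and C7-O5 change together or one after the other? C6-S4 is half changed at 41% of the stretch of the path in which the bonds change, and C7-O5 is half changed at 55% of that stretch. On the sequence of these two bonds: the blind forecast that C6-S4 would change before C7-O5 along the path has the numbers leaning in its favour: they put C6-S4 ahead, though not by enough on every measure for a firm call.

The forecast that the path would run in one stage holds: along the path the bonds change in one stage.

The point at 53% of the stretch of the path in which the bonds change is not the path's end: its energy stands 13.4 kcal/mol above the minimum at the product end of the path. Next comes a reaction energy in electronic energy between the minima at the two ends of the path at B3LYP-D3(BJ)/def2-SVP in the gas phase that comes to 9.3 kcal/mol. At this level the step is less favourable than the forecast of a strong driving force implied. A basis as small as def2-SVP describes oxidised sulfur poorly. B3LYP-D3(BJ)/def2-SVP puts this step's reaction energy too high: on the same geometries ωB97M-V/def2-TZVP gives -0.2 kcal/mol. By experiment this kind of rearrangement runs downhill, even where a calculation makes it uphill: in solution, propargylic sulfenates as a rule turn wholly into the allenyl sulfoxides.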